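`C[C:9]1=[N:7][C:1](=O)[CH:5]=N1`

The bonds that change here lie in a ring of four atoms: C9, N7, C1 and C5. It helps to see where these sit in the starting material, `C[C:9]1=[N:7][C:1](=O)[CH:5]=N1`. This is a five-membered ring. C9 carries the methyl group and is doubly bonded to N7. N7 is joined to the carbonyl carbon C1, C1 to C5, and C5 is doubly bonded to the other ring nitrogen, which leads back to C9.

The product is `C[C:9]1([N:7]=[C:1]=O)N=[CH:5]1`. Its ring has three members: C9, C5 and that other nitrogen. The isocyanate group now hangs from C9 through N7. Reading one drawing against the other gives the list of changes. C9-C5 forms. C1-C5 breaks. C9-N7 drops to a single bond, and C1-N7 rises to a double bond. The carbonyl carbon lets go of C5 and stays attached through N7 alone, while C5 finds a new partner in C9 across the ring.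

That leaves the questions a bench chemist asks of such a ring contraction. How high is the climb? Where on the way does the top come? Where do the two carbon-carbon distances stand at different places along the path?

Some conventions are needed for the numbers: energies are given in electronic energy at B3LYP-D3(BJ)/def2-SVP in the gas phase, unless something else is named, and a barrier is counted from the minimum at the reactant end of the path; bond orders are Wiberg bond orders in the IAO basis and charges are IAO charges.

As for the overall form, the path runs in one stage. The place to start looking is toward the reactant end, with an eye on the distance across the ring from C9 to C5 and on the bond holding the carbonyl carbon to C5: at 24% of the stretch of the path in which the bonds change the electronic energy at B3LYP-D3(BJ)/def2-SVP in the gas phase is 30.4 kcal/mol above the minimum at the reactant end of the path, with C9-C5 at 2.14 Å (bond order 0.03), C1-C5 at 1.95 Å (0.67).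

Next comes the top of the path. Where does it lie? In the calculation, the transition state comes at 75% of the stretch of the path in which the bonds change. The same two distances are worth reading there, and at 75% of the stretch of the path in which the bonds change the electronic energy at B3LYP-D3(BJ)/def2-SVP in the gas phase is 68.6 kcal/mol above the minimum at the reactant end of the path, with C9-C5 at 1.87 Å (bond order 0.45), C1-C5 at 2.39 Å (0.16). On the position of this saddle point, judged by how far the bond changes have come, the transition state is late. Do the two carbon-carbon bonds stand at the same stage there? According to the computed bond orders, at the transition state, C1-C5 is further along than C9-C5. The midpoints of the two changes can also be located: C1-C5 reaches half of its change at 51% of the stretch of the path in which the bonds change, and C9-C5 reaches half of its change at 77% of that stretch.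

The height of the climb is then a barrier of 68.6 kcal/mol in electronic energy above the minimum at the reactant end of the path at B3LYP-D3(BJ)/def2-SVP in the gas phase. A single-point energy on the same geometries yields a barrier of 69.8 kcal/mol in electronic energy above the minimum at the reactant end of the path at ωB97M-V/def2-TZVP//B3LYP-D3(BJ)/def2-SVP in the gas phase.

What remains is the product end of the stretch, where the thing to check is the three-membered ring and the distance from the isocyanate carbon to C5: at 99% of the stretch of the path in which the bonds change the electronic energy at B3LYP-D3(BJ)/def2-SVP in the gas phase is 51.7 kcal/mol above the minimum at the reactant end of the path, with C9-C5 at 1.65 Å (bond order 0.87), C1-C5 at 2.52 Å (0.02).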